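`[Cl:9][C:4][Cl:1].CC(=O)[C:6]#[C:2]C(C)(C)C`

Look first at what sits on the reacting atoms. The carbene carbon C4 carries two chlorines, Cl9 and Cl1, and those are its only two bonds. The alkyne has two carbons of interest, C6 and C2, joined by a triple bond. C6 is bonded to the carbonyl carbon of an acetyl group, and C2 is bonded to the central carbon of a tert-butyl group. You can see at once that the two ends of the triple bond carry different groups. Here is the step as drawn, with the reacting atoms labelled: `[Cl:9][C:4][Cl:1].CC(=O)[C:6]#[C:2]C(C)(C)C>>CC(=O)[C:6]1=[C:2](C(C)(C)C)[C@:4]1([Cl:9])[Cl:1]`. As drawn, from left to right, this step is an addition of a singlet carbene to an alkyne (a cyclopropene forms).

What must change? Two new bonds form, C4-C6 and C4-C2, and C6-C2 drops from a triple bond to a double bond. The drawn product has a three-membered ring, with the two chlorines on one ring carbon, the acetyl group on the second and the tert-butyl group on the third.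

Now, what would you say from the drawings alone? A forecaster tried exactly that, so follow its reasoning. The forecaster reasoned that the carbene would have an empty p orbital and a filled lone pair, and it concluded that the carbon should act as an electrophile toward the triple bond. It reasoned that conjugation with the acetyl group would put the larger coefficient of the filled orbital on C6. It concluded that the carbene should begin its approach toward C6. The forecaster reasoned that the tert-butyl group on C2 would discourage close contact at that end. It concluded that C4-C6 would change before C4-C2. The forecaster pictured one smooth descent with no intermediate on the way. It reasoned that a strongly exothermic addition should have its saddle point early. The forecaster expected the acetyl group to deactivate the triple bond and to raise the barrier, and it judged that the tert-butyl group would add to that.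

Let us walk along the path from the reactant end, and settle two conventions on the way. Barriers are counted from the complex of the two partners; unless something else is named they are given in electronic energy, in the gas phase, at B3LYP-D3(BJ)/def2-SVP. Bond orders are Wiberg bond orders in the IAO basis.

Where does the transition state lie? The transition state comes at 21% of the stretch of the path in which the bonds change. Keep your eye on the distances from C4 to the two alkyne carbons at that saddle point. At 21% of the stretch of the path in which the bonds change the electronic energy at B3LYP-D3(BJ)/def2-SVP in the gas phase is 1.5 kcal/mol above the complex of the two partners, with C4-C6 at 2.64 Å (bond order 0.16), C4-C2 at 2.34 Å (0.18). How high is the climb? It comes out as a barrier of 1.5 kcal/mol in electronic energy above the complex of the two partners at B3LYP-D3(BJ)/def2-SVP in the gas phase. Right beside it stands a barrier of 3.9 kcal/mol in electronic energy above the complex of the two partners at ωB97M-V/def2-TZVP//B3LYP-D3(BJ)/def2-SVP in the gas phase. On the height of the barrier, the blind forecast of 9.0 kcal/mol for the barrier in electronic energy above the complex of the two partners at B3LYP-D3(BJ)/def2-SVP in the gas phase came out 7.5 kcal/mol too high. The blind forecast that the transition state would be early holds: judged by how far the bond changes have come, the transition state is early.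

And how do the two forming bonds stand against each other at that saddle point? At the transition state, C4-C2 and C4-C6 are about equally far along.

What should you look at next? Go past the saddle point and take the two distances from C4 again, with their bond orders. At 51% of the stretch of the path in which the bonds change the electronic energy at B3LYP-D3(BJ)/def2-SVP in the gas phase is 7.5 kcal/mol below the complex of the two partners, with C4-C6 at 2.34 Å (bond order 0.44), C4-C2 at 1.81 Å (0.68). The point at 51% of that stretch is not the path's end: its energy stands 60.8 kcal/mol above the minimum at the product end of the path. The calculation finds a reaction energy of -68.3 kcal/mol in electronic energy between the minima at the two ends of the path at B3LYP-D3(BJ)/def2-SVP in the gas phase.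

What about the sequence of the two forming bonds over the whole stretch? C4-C6 reaches half of its change at 59% of the stretch of the path in which the bonds change. C4-C2 reaches half of its change at 43% of that stretch. The blind forecast that C4-C6 would change before C4-C2 along the path has the numbers leaning against it: they put C4-C2 ahead, though not by enough on every measure for a firm call.

And how does the path run as a whole? The forecast that the path would run in one stage does not hold: the path runs in two stages through a single transition state, with no minimum between them.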